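Two bonds have to be made in `CC(C)C[C:4]([C:8](C)=[O:7])=[C:1]=[O:6].FC(F)(F)[CH:5]=[O:9]>>CC(C)C[C:4]1=[C:8](C)[O:7][C@@H:5](C(F)(F)F)[O:9][C:1]1=[O:6]`: O7-C5 and C1-O9. None of the bonds present on the left of the arrow is lost; the others that change do so in their order. As drawn, from left to right, this step is a [4+2] cycloaddition of an alpha-oxoketene with a carbonyl compound to a 1,3-dioxin-4-one. One reactant, `C[C:8](=[O:7])[C:4](=[C:1]=[O:6])CC(C)C`, is a ketene: C1 is the central carbon of the cumulated unit, doubly bonded to C4 on one side and to O6 on the other. Besides C1, C4 carries two groups: an isobutyl group, joined through its methylene carbon, and an acetyl group, whose carbonyl carbon is C8 and whose carbonyl oxygen is O7. A methyl group stands on C8. The other reactant, `[O:9]=[CH:5]C(F)(F)F`, is trifluoroacetaldehyde: its carbonyl carbon C5 bears one hydrogen and a trifluoromethyl group, and its carbonyl oxygen is O9. The ketene contributes the chain O7, C8, C4, C1, and the aldehyde contributes C5 and O9. O7 joins C5 and C1 joins O9, so a ring closes. The ring of the product, `C[C:8]1=[C:4](CC(C)C)[C:1](=[O:6])[O:9][C@H:5](C(F)(F)F)[O:7]1`, has six members, in the order C1, C4, C8, O7, C5, O9. Within that ring C8-C4 rises to a double bond, while O7-C8, C4-C1 and C5-O9 each drop to a single bond. As drawn, O6 stands on C1 by a double bond on both sides of the arrow, and in the product C1 is the carbonyl carbon of an ester group whose ring oxygen is O9. Of the two new bonds, O7-C5 forms at the carbon that bears the trifluoromethyl group, and C1-O9 forms at a carbon whose other neighbours are C4 and O6. The isobutyl group stands on C4, next to C1, and the methyl group stands on C8, next to O7. In the product these two groups sit on the two ends of the ring's carbon-carbon double bond. C5 now carries both ring oxygens, its hydrogen and the trifluoromethyl group, and it is the one stereocentre of the product, drawn with a single configuration.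

How far a bond has come means the share that it has made of its change in Wiberg bond order between the path's two ends; energies are electronic, at B3LYP-D3(BJ)/def2-SVP, in the gas phase, counted from the complex of the two partners. The barrier comes to 9.7 kcal/mol, the reaction energy to -27.1 kcal/mol. The saddle point has O7-C5 at 1.93 Å (bond order 0.34) and C1-O9 at 2.07 Å (bond order 0.21). 27%: so far, on the mean, the two forming bonds have come at the saddle point; over 91 steps of the class, computed alike, the median is 24%, and the middle eight tenths run from 21% to 31%: this step lies inside that span. These steps split at their median reaction energy, -23.1 kcal/mol: the more downhill half has its saddle points at a median of 23%, the other half at 27%: in this class the bonds have come less far at the saddle points of the more downhill steps; this step is of the more downhill half. Three classes computed alike, in the order of their median reaction energies, each with that median and with the median of how far the bonds have come at its saddle points: 68 steps of the kind a diimide reduction of an alkyne: -89.5 kcal/mol, 15%; this step's own class, 91 steps: -23.1 kcal/mol, 24%; 209 steps of the kind a [1,5]-sigmatropic shift of a silyl group around a cyclopentadiene ring: +1.8 kcal/mol, 51%. On a next step of this step's class allow for 7 points to either side of the class's median: eight of ten or more of its steps lie within that; less far the more downhill that next step is.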